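`FC(F)(F)[C:1]#[N+:7][O-:3].O=C1C=C(Br)C(=O)[CH:9]=[CH:5]1`

Let us start with the bonds, colleagues. C1-C5 forms and O3-C9 forms; those are the two new links we have to draw between the partners. Here is the whole thing with its labels: `FC(F)(F)[C:1]#[N+:7][O-:3].O=C1C=C(Br)C(=O)[CH:9]=[CH:5]1>>O=C1C=C(Br)C(=O)[C@@H:9]2[O:3][N:7]=[C:1](C(F)(F)F)[C@H:5]12`.

We read the structures as drawn. In `FC(F)(F)[C:1]#[N+:7][O-:3]` the carbon C1 carries the trifluoromethyl group and is triply bonded to N7, which bears the formal positive charge; O3 sits on N7 with the formal negative charge. In `O=C1C=C(Br)C(=O)[CH:9]=[CH:5]1` we have a six-membered ring with two carbonyl groups and two ring double bonds. One of these carries the bromine. The other is C5-C9, with a hydrogen on each carbon, and this is the one that reacts. In `O=C1C=C(Br)C(=O)[C@@H:9]2[O:3][N:7]=[C:1](C(F)(F)F)[C@H:5]12` a new five-membered ring is fused onto the six-membered one along C5-C9. Going round that new ring we meet C1, N7, O3, C9 and C5. The triple bond C1-N7 drops to a double bond, and C5-C9 drops to a single bond. The reacting atoms at the transition state form a ring of five atoms.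

What is open, then? How high does the energy go on the way? Where on the path does the transition state lie? And does the bonding change in a single sweep or in separate episodes? Let us put those on the board and walk the path from the reactant end.

Two conventions before any number: bond orders are Wiberg bond orders in the IAO basis, and energies are given in electronic energy at B3LYP-D3(BJ)/def2-SVP in the gas phase, unless something else is named, and a barrier is counted from the complex of the two partners.

We look at the two gaps that have to close, the one between C1 and C5 and the one between O3 and C9. At the reactant end of the walk, 4% into the stretch of the path in which the bonds change, the electronic energy at B3LYP-D3(BJ)/def2-SVP in the gas phase stands at 6.6 kcal/mol above the complex of the two partners; C1-C5 is 2.53 Å long (bond order 0.07), O3-C9 is 2.65 Å long (0.05).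

Next we want the top of the profile. The calculation finds a 12.0 kcal/mol barrier in electronic energy above the complex of the two partners at B3LYP-D3(BJ)/def2-SVP in the gas phase. Right beside it, on the same geometries, stands a 15.1 kcal/mol barrier in electronic energy above the complex of the two partners at ωB97M-V/def2-TZVP//B3LYP-D3(BJ)/def2-SVP in the gas phase.

Where does this summit sit along the walk? In the computed path the transition state comes at 34% of the stretch of the path in which the bonds change, and judged by how far the bond changes have come, the transition state is early.

Now the question of the shape of the change. Here along the path the bonds change in one stage. For each of the two new bonds we can also mark its own midpoint: C1-C5 is half changed at 45% of the stretch of the path in which the bonds change, and O3-C9 is half changed at 60% of that stretch.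

What remains is the far side of the summit. We keep our eyes on the same two distances and their bond orders, and on where the energy now stands against our zero. Toward the product end, 73% into the stretch of the path in which the bonds change, the electronic energy at B3LYP-D3(BJ)/def2-SVP in the gas phase stands at 7.5 kcal/mol below the complex of the two partners; C1-C5 is 1.66 Å long (bond order 0.85), O3-C9 is 1.99 Å long (0.58).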